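`CO[C:6]1=[CH:2][CH:8]=[CH:1]CC1.CC[C:4]#[C:7]C(=O)OC`

Let us look at what sits on the board. The ring carbon C6 carries a methoxy group. The run C6, C2, C8, C1 ends at C1, a ring carbon with one hydrogen, next to a ring methylene. On the other partner, C7 carries the ester group and C4 carries an ethyl group.

The reaction we have drawn is `CO[C:6]1=[CH:2][CH:8]=[CH:1]CC1.CC[C:4]#[C:7]C(=O)OC>>CC[C:4]1=[C:7](C(=O)OC)[C@:6]2(OC)CC[C@H:1]1[CH:8]=[CH:2]2`. Reading the two sides, C6-C7 forms and C1-C4 forms, while C2-C8 rises to a double bond, C1-C8 and C2-C6 drop to single bonds and C4-C7 drops from a triple to a double bond. The step drawn here, read from left to right, is a Diels-Alder reaction with an alkyne as the dienophile. Turning an acyl group about its bond to the alkyne carbon can give more than one saddle point, and only one of them is given here, so its barrier is not shown to be the lowest; in a check of twelve reactions of ester and ketone alkynes (b3lyp-d3bj with def2-svp, three starts each, one group turned) two or three were found, the next about as high as the lowest on ten. At the saddle point the reacting atoms form a ring of six atoms.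

How high should this climb be? We bring in a forecaster who worked from the structures and saw no energy. The forecaster reasoned that the ring would lock the diene and spare it any conformational penalty. It reasoned that the methoxy group on C6 would send electron density toward C1. It reasoned that the ester group on C7 would leave C4 as the most electron-poor site. The new bond between C1 and C4 should then join the most nucleophilic atom to the most electrophilic one. The forecaster expected the ethyl group on C4 to dampen the alkyne's acceptor character only slightly. The forecaster expected a barrier below that of an unactivated alkyne. For the far end of the path, the forecaster argued that two pi bonds would be exchanged for two sigma bonds. It thought that a triple bond would release more energy on becoming a double bond than an alkene would in its place.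

Now the energies. The level is ωB97M-V/def2-TZVP//B3LYP-D3(BJ)/def2-SVP in the gas phase, the energies are given in electronic energy and a barrier is counted from the separated molecules, unless something else is named. The calculation finds a barrier that comes to 17.2 kcal/mol in electronic energy above the separated molecules at ωB97M-V/def2-TZVP//B3LYP-D3(BJ)/def2-SVP in the gas phase. The blind forecast of 19.0 kcal/mol for the barrier in electronic energy above the separated molecules at ωB97M-V/def2-TZVP//B3LYP-D3(BJ)/def2-SVP in the gas phase proved 1.8 kcal/mol too high, which counts as a hit.

That is the bare electronic climb, and we can now go through the other kinds of energy for the same saddle point. Zero-point energy is the vibrational energy that a molecule keeps even at absolute zero. With that term on the board we write a barrier that comes to 18.4 kcal/mol in electronic energy with zero-point energy above the separated molecules at ωB97M-V/def2-TZVP//B3LYP-D3(BJ)/def2-SVP in the gas phase. Moving on to enthalpy, we reach a barrier that comes to 17.9 kcal/mol in enthalpy above the separated molecules at ωB97M-V/def2-TZVP//B3LYP-D3(BJ)/def2-SVP in the gas phase. The next step on the board is a barrier that comes to 33.6 kcal/mol in free energy (harmonic, 1 atm) above the separated molecules at ωB97M-V/def2-TZVP//B3LYP-D3(BJ)/def2-SVP in the gas phase. Treating the low modes differently brings us to a barrier that comes to 33.4 kcal/mol in free energy (low modes after Grimme, 1 atm) above the separated molecules at ωB97M-V/def2-TZVP//B3LYP-D3(BJ)/def2-SVP in the gas phase. The standard state is the last choice here. On the molar scale we have a barrier that comes to 31.7 kcal/mol in free energy (harmonic, 1 M) above the separated molecules at ωB97M-V/def2-TZVP//B3LYP-D3(BJ)/def2-SVP in the gas phase, and beside it stands a barrier that comes to 31.5 kcal/mol in free energy (low modes after Grimme, 1 M) above the separated molecules at ωB97M-V/def2-TZVP//B3LYP-D3(BJ)/def2-SVP in the gas phase.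

Now we keep the geometries and swap the method. One set of structures, the saddle point and the minima on both sides as optimised at B3LYP-D3(BJ)/def2-SVP, gives a barrier in electronic energy above the separated molecules in the gas phase of 9.0 kcal/mol at B3LYP-D3(BJ)/def2-SVP, 8.3 kcal/mol at B3LYP-D3(BJ)/6-31G(d), 13.3 kcal/mol at M06-2X/6-31G(d), 11.9 kcal/mol at PBE0-D3(BJ)/def2-TZVP and 17.2 kcal/mol at ωB97M-V/def2-TZVP. Let us take these one at a time. With B3LYP-D3(BJ)/def2-SVP as the reference, B3LYP-D3(BJ)/6-31G(d)//B3LYP-D3(BJ)/def2-SVP moves the barrier, counted from the separated molecules, by no more than 0.7 kcal/mol, in electronic energy in the gas phase: the two values count as about the same. Next on the board, with B3LYP-D3(BJ)/def2-SVP as the reference, M06-2X/6-31G(d)//B3LYP-D3(BJ)/def2-SVP gives a barrier, counted from the separated molecules, that is 4.3 kcal/mol higher, in electronic energy in the gas phase. Then, with B3LYP-D3(BJ)/def2-SVP as the reference, PBE0-D3(BJ)/def2-TZVP//B3LYP-D3(BJ)/def2-SVP gives a barrier, counted from the separated molecules, that is 2.9 kcal/mol higher, in electronic energy in the gas phase.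

Where does the step lead? We find a reaction energy of -36.5 kcal/mol in electronic energy between the minima at the two ends of the path at ωB97M-V/def2-TZVP//B3LYP-D3(BJ)/def2-SVP in the gas phase. The geometry's own method has a reaction energy of -32.4 kcal/mol in electronic energy between the minima at the two ends of the path at B3LYP-D3(BJ)/def2-SVP in the gas phase. We also write a reaction energy of -46.4 kcal/mol in electronic energy between the separate, relaxed molecules of the two sides at ωB97M-V/def2-TZVP//B3LYP-D3(BJ)/def2-SVP in the gas phase. The blind forecast of -50.0 kcal/mol for the reaction energy in electronic energy between the separate, relaxed molecules of the two sides at ωB97M-V/def2-TZVP//B3LYP-D3(BJ)/def2-SVP in the gas phase proved 3.6 kcal/mol too low.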